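Which bonds have to be made and broken in `C1CC([C:1]#[N+:8][S-:5])C1.FC(F)(F)[C:3]#[CH:9]>>FC(F)(F)[c:3]1[c:1](C2CCC2)[n:8][s:5][cH:9]1`? C1-C3 forms and S5-C9 forms, and these are the two new bonds. No bond breaks outright. C1-N8 and C3-C9 are the other two bonds that change: each is a triple bond in the reactants as drawn, and each is a double bond of the ring when the product is written with alternating bonds.

What does the first molecule bring? In `[S-:5][N+:8]#[C:1]C1CCC1` a chain of three atoms carries the reaction. C1 stands at one end and bears the cyclobutyl group, N8 stands in the middle with a formal positive charge, and S5 stands at the other end with a formal negative charge. The two ends of this chain are the atoms that take up new bonds.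

What does the second molecule bring? In `[CH:9]#[C:3]C(F)(F)F` the two carbons of the alkyne are C3, which bears the trifluoromethyl group, and C9, which bears the hydrogen. These two carbons differ, so the two molecules can join in two ways round.

Which way round is drawn here? C1 meets C3, and S5 meets C9. The product `FC(F)(F)c1csnc1C1CCC1` holds a five-membered ring of three carbons, one nitrogen and one sulfur. In that ring the carbon with the cyclobutyl group stands next to the carbon with the trifluoromethyl group, and the sulfur is bound to the ring carbon that keeps the hydrogen. The nitrogen stays bound to the sulfur, and the four-membered ring of the cyclobutyl group comes through intact. The product as drawn carries no formal charge.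

What does it cost to reach the saddle point of this step, and how far does that cost differ from one surrounding to another?

Each number in a solvent rests on single points at the gas-phase geometries, in electronic energy at B3LYP-D3(BJ)/def2-SVP, and is set against the gas phase; the barrier is counted from the complex of the two partners; up to 0.5 kcal/mol counts as about the same. The calculation gives a barrier of 9.9 kcal/mol in the gas phase for this step. Acetonitrile raises the barrier by 0.9 kcal/mol in the conductor-like model and raises it by 0.9 kcal/mol in SMD. Toluene raises the barrier by 0.4 kcal/mol in the conductor-like model and raises it by 0.6 kcal/mol in SMD: the first counts as about the same as in the gas phase. Between the two solvents in the conductor-like model the barrier differs by 0.5 kcal/mol, which counts as about the same.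

Charges are IAO charges. The labelled atoms are C1, the carbon bearing the cyclobutyl group, N8, the nitrogen, S5, the end sulfur, C3, the alkyne carbon bearing the trifluoromethyl group, and C9, the alkyne carbon bearing the hydrogen; at them C1-C3 and S5-C9 form, and C1-N8 and C3-C9 go from triple to double bonds as drawn. At the transition state the labelled atoms bear about as much charge, signs aside, as at the reactant end of the path. Take 100 steps computed alike whose labelled atoms bear about as much charge, signs aside, at the transition state: acetonitrile in the conductor-like model lowers the barrier in 51 of them, leaves it about the same in 33 and raises it in 16; this step is among the 16 with the higher barrier; in SMD acetonitrile raises this step's barrier.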